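`[CH2:5]=[S+:8][O-:4].COC(=O)[C:7]#[C:6]c1ccccc1`

Study note, to reread later. The ring in which the bonds change has five atoms at the saddle point, C5, S8, O4, C6 and C7, and the reaction as drawn is `[CH2:5]=[S+:8][O-:4].COC(=O)[C:7]#[C:6]c1ccccc1>>COC(=O)[C:7]1=[C:6](c2ccccc2)[O:4][S:8][CH2:5]1`.

Start with the left partner, `[CH2:5]=[S+:8][O-:4]`: a chain of three atoms, with the methylene carbon C5 at one end, sulfur S8 in the middle and oxygen O4 at the other end. As drawn, C5 is double-bonded to S8, S8 carries a formal plus and O4 carries a formal minus. The other partner, `COC(=O)[C:7]#[C:6]c1ccccc1`, is an alkyne whose two carbons differ: C7 bears the ester group and C6 bears the phenyl ring. So the pairing has to be read off the labels. Which end of the chain goes to which carbon? C5 becomes bonded to C7, the carbon with the ester group, and O4 becomes bonded to C6, the carbon with the phenyl ring.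

C5-C7 and O4-C6 are the two new bonds, and the product is `COC(=O)[C:7]1=[C:6](c2ccccc2)[O:4][S:8][CH2:5]1`. Walk round the drawn product: C7, C6, O4, S8, C5 and back to C7, a five-membered ring. C7-C6 drops to a double bond, which stays in the ring with the ester group on C7 and the phenyl ring on C6. C5-S8 drops to a single bond, so C5 is now a methylene carbon held by single bonds to S8 and C7. S8 stays bonded to C5 and O4, and it is the one atom of the five that takes on no new partner. The formal charges are gone: S8 and O4 are both neutral as drawn. Two bonds form and none breaks as drawn. No atom is lost, no hydrogen moves, and the ester group and the phenyl ring come through intact.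

How high is the climb to the saddle point?

Energies are electronic, at B3LYP-D3(BJ)/def2-SVP; the barrier is counted from the complex of the two partners; each number in a solvent rests on single points at the gas-phase geometries and is set against the gas phase; 0.5 kcal/mol or less counts as about the same.

The calculation finds a barrier of 17.4 kcal/mol in the gas phase.

In acetonitrile the conductor-like model raises the barrier by 1.5 kcal/mol and SMD raises it by 0.5 kcal/mol: the second counts as about the same as in the gas phase.

In toluene the conductor-like model raises the barrier by 0.8 kcal/mol and SMD leaves it unchanged to the tenth of a kcal/mol: the second counts as about the same as in the gas phase.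

In the conductor-like model the barrier comes out 0.7 kcal/mol higher in acetonitrile than in toluene.

By charge is meant the IAO charge.

The labelled atoms are C5, S8 and O4 of the three-atom chain and C6 and C7 of the alkyne; at them C5-C7 and O4-C6 form, C5-S8 drops to a single bond and C7-C6 drops to a double bond.

The labelled atoms bear 0.24 e less charge, whatever its sign, at the transition state than at the reactant end of the path.

In every 100 steps computed alike whose labelled atoms bear over 0.10 e less charge, signs aside, at the transition state, acetonitrile in the conductor-like model lowers the barrier in 31, raises it in 34 and leaves it about the same in 35: this step belongs to the 34 with the higher barrier; in SMD acetonitrile leaves this step's barrier about the same.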